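`C[Se:3]C1OCCO1.CC(C)[C:6](=[O:8])[O:4][OH:9]`

Two bonds have to form, Se3-O9 and H9-O8, and two have to break, O9-H9 and O9-O4, in `C[Se:3]C1OCCO1.CC(C)[C:6](=[O:8])[O:4][OH:9]>>C[Se@@:3](C1OCCO1)=[O:9].CC(C)[C:6]([OH:8])=[O:4]`. The step drawn here, read from left to right, is an oxidation of a selenide to the selenoxide by a peracid.

The selenide `C[Se:3]C1OCCO1` holds a five-membered ring with two oxygen atoms. Se3 carries a methyl group and the ring carbon that stands between those two oxygen atoms. The peracid `CC(C)[C:6](=[O:8])[O:4][OH:9]` carries an isopropyl group on C6. C6 also bears the doubly bonded O8 and the singly bonded O4, and O4 is joined to O9, which holds H9. So O9 passes from O4 to Se3, and H9 passes from O9 to O8. In the drawing, C6-O8 drops to a single bond and O4-C6 rises to a double bond. On the right-hand side, Se3 in `C[Se@:3](=[O:9])C1OCCO1` carries O9 as a doubly bonded oxygen, and `CC(C)[C:6](=[O:4])[OH:8]` is the acid with the former H9 on O8.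

Two conventions apply to all that comes now. Unless the sentence names something else, read every energy as electronic energy at B3LYP-D3(BJ)/def2-SVP in the gas phase and every barrier as measured from the complex of the two partners. Throughout, by bond order is meant the Wiberg bond order in the IAO basis.

Where on the way does the transition state lie? The transition state is reached at 22% of the stretch of the path in which the bonds change. The atoms to look at there are Se3, O9, O4 and H9: at 22% of the stretch of the path in which the bonds change, the electronic energy at B3LYP-D3(BJ)/def2-SVP in the gas phase is 9.5 kcal/mol above the complex of the two partners, with Se3-O9 at 2.44 Å (bond order 0.32), H9-O8 at 1.82 Å (0.09), O9-H9 at 0.99 Å (0.77), O9-O4 at 1.71 Å (0.63).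

How high is the barrier? The climb comes out as a 9.5 kcal/mol barrier at B3LYP-D3(BJ)/def2-SVP in the gas phase, in electronic energy, above the complex of the two partners. Beside it stands a 16.7 kcal/mol barrier at ωB97M-V/def2-TZVP//B3LYP-D3(BJ)/def2-SVP in the gas phase, in electronic energy, above the complex of the two partners.

How far have the four bonds gone at this saddle point? At the transition state the four forming and breaking bonds stand, on average, at 17% of their change in bond order; under 40% counts as early and over 60% as late, so it is early; the per cent of the stretch measures something else, the place on the way.

Of the two bonds that O9 has to lose, which one has come further at the transition state? O9-O4 is further along than O9-H9 at the transition state.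

And Se3-O9, the bond that forms at O9, set beside O9-H9? At the transition state, Se3-O9 is further along than O9-H9.

Do the bonds change together or one after the other? Along the path O9-H9 lags behind O9-O4, and along the path H9-O8 lags behind Se3-O9. For the two bonds at H9, the calculation adds that along the path H9-O8 and O9-H9 change together. Overall, the path runs in one stage.

Where do O9-H9 and H9-O8 reach the middle of their change? O9-H9 is half changed at 93% of the stretch of the path in which the bonds change, and H9-O8 is half changed at 91% of that stretch.

Then look at H9 and its two bonds, O9-H9 and H9-O8: at 99% of the stretch of the path in which the bonds change, the electronic energy at B3LYP-D3(BJ)/def2-SVP in the gas phase is 17.5 kcal/mol below the complex of the two partners, with Se3-O9 at 1.75 Å (bond order 1.04), H9-O8 at 1.10 Å (0.59), O9-H9 at 1.45 Å (0.26), O9-O4 at 2.45 Å (0.02). The path goes on beyond the point at 99% of that stretch: the energy there is still 17.0 kcal/mol above the minimum at the product end of the path. The calculation gives a -34.5 kcal/mol reaction energy at B3LYP-D3(BJ)/def2-SVP in the gas phase, in electronic energy, between the minima at the two ends of the path.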